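Start with the groups at the reacting atoms in `C[S@:2](=[O:5])[S:3][CH2:1]c1cc(F)cc(F)c1>>C[S:2][OH:5].Fc1cc(F)cc([CH:1]=[S:3])c1`: a methyl group sits on the sulfinyl sulfur S2, and a phenyl ring with two fluorines, each meta to C1, sits on the methylene carbon C1. As drawn, from left to right, this step is a syn elimination of a thiosulfinate over five centres, giving a thiocarbonyl compound and a sulfenic acid. What stands on the left? One molecule, the thiosulfinate `C[S@:2](=[O:5])[S:3][CH2:1]c1cc(F)cc(F)c1`, in which S2 carries the oxygen O5 and is joined to a further sulfur, S3, and S3 is joined to C1. As drawn, S2 is a stereocentre with a defined configuration. What stands on the right? Two molecules: the sulfenic acid `C[S:2][OH:5]`, which holds S2, O5 and H1, and the thiocarbonyl compound `Fc1cc(F)cc([CH:1]=[S:3])c1`, which holds C1 and S3. The sulfenic acid has no stereocentre. Which bond is new? H1-O5 forms, and this gives the sulfenic acid its hydroxyl group. Which bonds are gone? Two break: H1-C1, which joined one of the two hydrogens of the methylene carbon to C1, and S3-S2, which joined the two sulfurs. Two more bonds differ between the drawings: C1-S3 rises to a double bond, and S2-O5 drops to a single bond. At the transition state, the reacting atoms form a ring of five atoms. The two reaction energies told here are taken between the separate, relaxed molecules of the two sides, as the product side's energy less the reactant side's; in this class one molecule becomes two; a single level serves throughout, B3LYP-D3(BJ)/def2-SVP in the gas phase, for geometries and harmonic frequencies too; free energies are for ideal gases at 298.15 K, each species at 1 atm. This step has an electronic reaction energy of 14.1 kcal/mol; in free energy it stands at -0.4 kcal/mol: a correction of -14.5 kcal/mol. -12.7 kcal/mol is the entropy term by itself: splitting one molecule into two trades vibration for translation and rotation; the rest of the correction, -1.8 kcal/mol, is zero-point energy and thermal enthalpy. For the 8,144 computed steps of whatever class in which one molecule becomes two, the largest with 24 non-hydrogen atoms, the correction has a median of -15.1 kcal/mol, and four in five lie between -17.1 kcal/mol and -13.3 kcal/mol; so a step of no known class is estimated by its electronic reaction energy less 15.1 kcal/mol, with 2.0 kcal/mol as the margin. The margin is too narrow for some kinds of splitting, though, which take off about 18 kcal/mol. For the 83 steps counted in this class alone the correction has a median of -14.2 kcal/mol and spans -15.4 kcal/mol to -13.5 kcal/mol in four cases of five; this step lies inside that range. The class's rule gives a further step's reaction energy in free energy as its electronic reaction energy less 14.2 kcal/mol, give or take 1.2 kcal/mol (how far that range reaches from its median); it is the correction's spread that the margin measures: how accurate the reaction energy is at this level is another matter. For this step the coarser estimate is -1.0 kcal/mol, the computed value -0.4 kcal/mol: 0.6 kcal/mol away, inside the coarser rule's margin of 2.0 kcal/mol. With the class known, 14.1 kcal/mol less 14.2 kcal/mol comes to -0.1 kcal/mol, which leaves 0.3 kcal/mol to the computed -0.4 kcal/mol, inside the class's margin of 1.2 kcal/mol; the nearer estimate is the class's. The def2-SVP basis is too small for the bonds of oxidised sulfur. This step's electronic reaction energy is better taken from ωB97M-V/def2-TZVP, which on the same geometries gives +19.8 kcal/mol. In free energy that makes +5.3 kcal/mol, which is uphill, not downhill.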